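`COC(=O)c1ccc(/[CH:5]=[CH:3]/[CH2:1][N:8]=[N+:6]=[N-:2])cc1`

I start with the drawn structures. A benzene ring carries a methyl ester group at one position and an allylic azide chain at the opposite position. The ester group stands outside the atoms that change. C5 sits on the ring and is double-bonded to C3. C3 is joined to C1, a methylene carbon. C1 holds the azide through N8, N6 is the middle nitrogen, and N2 is the terminal one. I write the step out: `COC(=O)c1ccc(/[CH:5]=[CH:3]/[CH2:1][N:8]=[N+:6]=[N-:2])cc1>>COC(=O)c1ccc([C@@H:5]([CH:3]=[CH2:1])[N:2]=[N+:6]=[N-:8])cc1`

As drawn, from left to right, this step is a [3,3]-sigmatropic shift of an allylic azide (Winstein rearrangement).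

I compare both sides. N2-C5 forms and N8-C1 breaks. C1-C3 rises to a double bond, and C3-C5 drops to a single bond. The azide now sits on the benzylic carbon through N2, and N8 is its terminal nitrogen.

How high is the climb to the saddle point? Is that one number or several? How far does it move when I change the kind of energy? How far does it move when I change the level on the same geometries?

I need a convention for the energies: energies are given in electronic energy at ωB97M-V/def2-TZVP//B3LYP-D3(BJ)/def2-SVP in the gas phase, unless something else is named, and a barrier is counted from the reactant at its lowest located minimum. My reference number is a barrier in electronic energy above the reactant at its lowest located minimum at ωB97M-V/def2-TZVP//B3LYP-D3(BJ)/def2-SVP in the gas phase that comes to 28.2 kcal/mol.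

Now the kind of energy, one layer at a time. Zero-point energy is the first layer. I write down a barrier in electronic energy with zero-point energy above the reactant at its lowest located minimum at ωB97M-V/def2-TZVP//B3LYP-D3(BJ)/def2-SVP in the gas phase that comes to 26.8 kcal/mol. Enthalpy is the second layer. That layer brings a barrier in enthalpy above the reactant at its lowest located minimum at ωB97M-V/def2-TZVP//B3LYP-D3(BJ)/def2-SVP in the gas phase that comes to 26.5 kcal/mol. Free energy comes third, with every vibration harmonic. This layer gives a barrier in free energy (harmonic, 1 atm) above the reactant at its lowest located minimum at ωB97M-V/def2-TZVP//B3LYP-D3(BJ)/def2-SVP in the gas phase that comes to 28.1 kcal/mol. The standard state is the next switch. With that switch I have a barrier in free energy (harmonic, 1 M) above the reactant at its lowest located minimum at ωB97M-V/def2-TZVP//B3LYP-D3(BJ)/def2-SVP in the gas phase that comes to 28.1 kcal/mol.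

The low modes come next. The treatment after Grimme places each vibration's entropy between that of a harmonic oscillator and that of a free rotor, the softer the vibration the closer to the rotor, while zero-point energy and enthalpy stay harmonic. With that treatment I note a barrier in free energy (low modes after Grimme, 1 atm) above the reactant at its lowest located minimum at ωB97M-V/def2-TZVP//B3LYP-D3(BJ)/def2-SVP in the gas phase that comes to 27.5 kcal/mol. Changing the standard state once more, I arrive at a barrier in free energy (low modes after Grimme, 1 M) above the reactant at its lowest located minimum at ωB97M-V/def2-TZVP//B3LYP-D3(BJ)/def2-SVP in the gas phase that comes to 27.5 kcal/mol.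

Now I hold the geometries and change the level. Keeping the structures of the saddle point and of the minima on both sides as B3LYP-D3(BJ)/def2-SVP gave them, the barrier in electronic energy above the reactant at its lowest located minimum in the gas phase is 25.7 kcal/mol at B3LYP-D3(BJ)/def2-SVP, 23.2 kcal/mol at B3LYP-D3(BJ)/def2-TZVP, 27.0 kcal/mol at PBE0-D3(BJ)/def2-TZVP, 30.1 kcal/mol at ωB97X-D/def2-TZVP and 28.2 kcal/mol at ωB97M-V/def2-TZVP. I take the shifts one at a time, each against the level of the geometries. Going from B3LYP-D3(BJ)/def2-SVP to B3LYP-D3(BJ)/def2-TZVP//B3LYP-D3(BJ)/def2-SVP, in electronic energy in the gas phase, lowers the barrier, counted from the reactant at its lowest located minimum, by 2.5 kcal/mol. Next, going from B3LYP-D3(BJ)/def2-SVP to PBE0-D3(BJ)/def2-TZVP//B3LYP-D3(BJ)/def2-SVP, in electronic energy in the gas phase, raises the barrier, counted from the reactant at its lowest located minimum, by 1.3 kcal/mol. And going from B3LYP-D3(BJ)/def2-SVP to ωB97X-D/def2-TZVP//B3LYP-D3(BJ)/def2-SVP, in electronic energy in the gas phase, raises the barrier, counted from the reactant at its lowest located minimum, by 4.4 kcal/mol.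

One question remains: where does the step lead? The step ends with a reaction energy of 4.5 kcal/mol in electronic energy between the minima at the two ends of the path at B3LYP-D3(BJ)/def2-SVP in the gas phase. The path closes with a reaction energy of 2.6 kcal/mol in electronic energy between the minima at the two ends of the path at ωB97M-V/def2-TZVP//B3LYP-D3(BJ)/def2-SVP in the gas phase.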